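Question: how high is the barrier for the addition of the silyl azide `C[Si](C)(C)[N:9]=[N+:4]=[N-:7]` to the alkene `[CH2:6]=[CH:5]C1CC1`, and how does the quoted value depend on the way it is counted?

Read the structures as drawn. In the azide, N9 carries the trimethylsilyl group, N4 is the central nitrogen with the formal positive charge, and N7 is the terminal nitrogen with the formal negative charge. In the alkene, C5 carries the cyclopropyl group and C6 is the methylene end. The whole step is `C[Si](C)(C)[N:9]=[N+:4]=[N-:7].C1CC1[CH:5]=[CH2:6]>>C[Si](C)(C)[N:9]1[N:4]=[N:7][C@H:5](C2CC2)[CH2:6]1`. N9-C6 forms and N7-C5 forms, and C6-C5 and N9-N4 each drop to a single bond. The reacting atoms form a ring of five atoms at the transition state, and the product is `C[Si](C)(C)N1C[C@@H](C2CC2)N=N1`.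

The forecaster reasoned that the cost of such a step would lie mainly in bending the azide chain and twisting the alkene. It expected the partly made bonds to pay back a small part of that cost. The silyl group and the cyclopropyl group should, in the forecaster's view, shift the barrier only at the margin. For the reaction energy, the forecaster argued that trading two pi bonds for two sigma bonds should release energy. It thought that a weak nitrogen-nitrogen single bond in the new ring and the lost conjugation of vinyl group and cyclopropane would limit that release.

A convention comes before any value: what follows is electronic energy at ωB97M-V/def2-TZVP on geometries from B3LYP-D3(BJ)/def2-SVP in the gas phase wherever nothing else is named, with each barrier counted from the separated molecules. The saddle point then stands at a barrier of 24.2 kcal/mol in electronic energy above the separated molecules at ωB97M-V/def2-TZVP//B3LYP-D3(BJ)/def2-SVP in the gas phase. As to the height of the climb, the blind forecast of 23.0 kcal/mol for the barrier in electronic energy above the separated molecules at ωB97M-V/def2-TZVP//B3LYP-D3(BJ)/def2-SVP in the gas phase lies 1.2 kcal/mol under the calculated value and counts as a hit. The balance of the two sides is a reaction energy of -23.1 kcal/mol in electronic energy between the separate, relaxed molecules of the two sides at ωB97M-V/def2-TZVP//B3LYP-D3(BJ)/def2-SVP in the gas phase. The blind forecast of -29.0 kcal/mol for the reaction energy in electronic energy between the separate, relaxed molecules of the two sides at ωB97M-V/def2-TZVP//B3LYP-D3(BJ)/def2-SVP in the gas phase lies 5.9 kcal/mol under the calculated value.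

Now the starting point of the count. The two partners form a complex, and from that zero the calculation finds a barrier of 28.7 kcal/mol in electronic energy above the complex of the two partners at ωB97M-V/def2-TZVP//B3LYP-D3(BJ)/def2-SVP in the gas phase. At the level of the geometries, counted from the complex of the two partners the barrier in electronic energy at B3LYP-D3(BJ)/def2-SVP in the gas phase is 6.5 kcal/mol higher than counted from the separated molecules. Keep basis-set superposition in mind: with a double-zeta basis, partners that sit close use each other's basis functions, so the complex and the saddle point both come out a few kcal/mol too low relative to the separated molecules.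

Next the level of theory: keeping the structures of the saddle point and of the minima on both sides as B3LYP-D3(BJ)/def2-SVP gave them, the barrier in electronic energy above the separated molecules in the gas phase is 18.6 kcal/mol at B3LYP-D3(BJ)/def2-SVP, 22.6 kcal/mol at B3LYP-D3(BJ)/def2-TZVP, 26.7 kcal/mol at M06-2X/def2-TZVP and 24.2 kcal/mol at ωB97M-V/def2-TZVP. Against the geometry's own level, in electronic energy in the gas phase, the change from B3LYP-D3(BJ)/def2-SVP to B3LYP-D3(BJ)/def2-TZVP//B3LYP-D3(BJ)/def2-SVP raises the barrier, counted from the separated molecules, by 4.0 kcal/mol. With the other functional, in electronic energy in the gas phase, the change from B3LYP-D3(BJ)/def2-SVP to M06-2X/def2-TZVP//B3LYP-D3(BJ)/def2-SVP raises the barrier, counted from the separated molecules, by 8.1 kcal/mol.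

The medium comes at the end. For the first continuum, going from the gas phase to a conductor-like polarizable continuum model of toluene at B3LYP-D3(BJ)/def2-SVP, in electronic energy, moves the barrier, counted from the separated molecules, by 0.8 kcal/mol, which counts as about the same. For the second, going from the gas phase to a conductor-like polarizable continuum model of acetonitrile at B3LYP-D3(BJ)/def2-SVP, in electronic energy, raises the barrier, counted from the separated molecules, by 1.3 kcal/mol.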